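Which bonds have to be made and broken in `C[Se@@:9](=[O:1])[C:3]1([CH3:8])CCCC1>>C[Se:9][OH:1].C1CC[C:3](=[CH2:8])C1`, and what barrier does this step have?

The step drawn here, read from left to right, is a selenoxide syn elimination.

The bond to be made is H8-O1. The bonds to be broken are H8-C8 and C3-Se9, and C8-C3 rises to a double bond in the same step. Let us take those atoms one at a time, reading them off the left-hand structure, which is a single neutral molecule.

The selenium, Se9, carries three groups: a methyl group, the oxygen O1, drawn with a double bond, and the carbon C3. The drawing also gives Se9 a defined configuration. O1 is bound to Se9 and to nothing else, and it has no hydrogen on the left.

C3 bears four groups and no hydrogen: Se9, the methyl carbon C8 and two ring carbons. That ring is saturated and is made of five carbons. C8 has three hydrogens, and H8 is one of them. The ring carbons attached to C3 carry hydrogens as well, but the drawn step uses H8 on C8. Reading along the bonds, O1, Se9, C3, C8 and H8 make a chain, and the new H8-O1 bond joins its two ends.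

The right-hand side has two neutral molecules. In one, Se9 keeps its methyl group and now bears a hydroxy group made of O1 and the former H8, with the selenium-oxygen link drawn single. The other is methylenecyclopentane: its ring is intact, and C3 now bears a double bond to C8, a methylene end.

Both barriers count from the reactant at its lowest located minimum, at B3LYP-D3(BJ)/def2-SVP in the gas phase, with geometries and harmonic frequencies of that level; in this class one molecule passes through the saddle point.

The energy that vibrations keep at absolute zero, the zero-point energy, differs between starting point and saddle point: that difference is added.

The barrier goes from 17.1 kcal/mol in electronic energy to 13.7 kcal/mol with zero-point energy: by -3.4 kcal/mol.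

In the 69 reactions counted for this class the median correction is -3.6 kcal/mol, four in five from -3.9 kcal/mol to -3.3 kcal/mol.

For a further reaction of the class: its electronic barrier less 3.6 kcal/mol, margin 0.3 kcal/mol: enough in at least four of five counted reactions.

For this reaction the median correction gives 13.5 kcal/mol, the computed barrier 13.7 kcal/mol: a gap of 0.2 kcal/mol, inside the margin. On the same geometries the more reliable ωB97M-V/def2-TZVP gives this step an electronic barrier of 25.5 kcal/mol.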